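As drawn, an ethyl group and a methyl group stand at the two ends of one reactant, and two cyano groups stand on a single alkene carbon of the other: `CC[C:4]#[N+:9][N-:8]C.N#C[C:5](C#N)=[CH2:3]>>CC[C:4]1=[N:9][N:8](C)[CH2:3][C:5]1(C#N)C#N`. As drawn, from left to right, this step is a 1,3-dipolar cycloaddition of a nitrile imine to an alkene.

The nitrile imine, `CC[C:4]#[N+:9][N-:8]C`, offers a chain of three reacting atoms, C4, N9 and N8. C4 bears the ethyl group and is joined by a triple bond to N9, which carries the formal positive charge. N8 carries the formal negative charge and bears the methyl group. The alkene, `[CH2:3]=[C:5](C#N)C#N`, has a double bond between C3 and C5. C3 is a methylene end with two hydrogens and no other substituent; C5 bears both cyano groups and no hydrogen.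

Two bonds form in this step. C4-C5 joins the ethyl-bearing carbon to the carbon with the two cyano groups, and N8-C3 joins the methyl-bearing nitrogen to the methylene end. Each new bond links one end of the three-atom chain to one end of the alkene. The triple bond C4-N9 drops to a double bond, and C5-C3 drops to a single bond. N9-N8 is drawn as a single bond on both sides of the arrow. The ethyl, methyl and cyano groups take part in none of these changes.

The product, `CC[C:4]1=[N:9][N:8](C)[CH2:3][C:5]1(C#N)C#N`, is new by its five-membered ring and carries no formal charges: C5 now has four carbon neighbours, N8 has three single bonds, and the ethyl group and the two cyano groups stand on adjacent ring atoms.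

Counted from the complex of the two partners: electronic energies, gas phase, geometries from B3LYP-D3(BJ)/def2-SVP throughout. The barriers here count from the complex to which the two molecules first bind: at B3LYP-D3(BJ)/def2-SVP it lies 12.4 kcal/mol below them, and from them the barrier would read -11.0 kcal/mol, a negative number. One caution: in a basis of this size each partner borrows the other's basis functions once the two are close, which lowers the complex and the transition state by a few kcal/mol against the separated molecules (basis-set superposition). -0.2 kcal/mol: by so much this step's barrier moves from B3LYP-D3(BJ)/def2-SVP, 1.4 kcal/mol, to ωB97M-V/def2-TZVP, 1.2 kcal/mol. In its class, 285 steps computed alike, the same change comes to +1.8 kcal/mol in the median and to between +0.5 kcal/mol and +3.1 kcal/mol in eight of ten: this step lies under the lower end of that span. What to allow for on a next step of this class computed alike: 1.3 kcal/mol around the barrier at B3LYP-D3(BJ)/def2-SVP with the class's median added, as in eight of ten or more of these steps. On this step itself 1.4 kcal/mol with the median added gives 3.2 kcal/mol, 2.0 kcal/mol from the 1.2 kcal/mol at ωB97M-V/def2-TZVP: outside that allowance; without the median added the miss is 0.2 kcal/mol; this step is itself among the 285 steps counted.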